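What comes out of this sulfur compound with its phenyl and pyridine rings, and how do I treat the reaction energy of that step?

Start with the groups at the reacting atoms, as the drawing has them: `c1ccc([CH2:4][S:2][S@:7](c2ccncc2)=[O:9])cc1>>c1cc([S:7][OH:9])ccn1.c1ccc([CH:4]=[S:2])cc1`. A phenyl ring sits on C4, and a pyridine ring, joined through the carbon opposite its nitrogen, sits on S7. As drawn, from left to right, this step is a syn elimination of a thiosulfinate over five centres, giving a thiocarbonyl compound and a sulfenic acid.

On the left stands one molecule, `[O:9]=[S@:7]([S:2][CH2:4]c1ccccc1)c1ccncc1`. H4 is one of the two hydrogens on C4. S2 stands between C4 and S7 and has no oxygen on it. O9 carries no hydrogen on this side, and S7 is drawn as a stereocentre.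

On the right stand two molecules. The sulfenic acid `[OH:9][S:7]c1ccncc1` has S7, O9 and H4 in one chain, with H4 at the oxygen end. The thiocarbonyl compound `[S:2]=[CH:4]c1ccccc1` holds C4 and S2, with the phenyl ring on C4.

One bond is new: H4-O9 forms. Two bonds are gone: H4-C4 breaks, and S2-S7 breaks, which places S2 and S7 in separate molecules. C4-S2 rises to a double bond. The sulfur-oxygen bond at S7 is drawn double on the left and single on the right, and S7 bears no stereo mark on the right.

In this class one molecule becomes two; a reaction energy here is the product side's energy less the reactant side's, taken between the separate, relaxed molecules of the two sides; energies, geometries and harmonic frequencies alike come from B3LYP-D3(BJ)/def2-SVP, gas phase; ideal gases, 1 atm for each species, 298.15 K: so the free energies are defined; the entropy term is the step's change of entropy times minus the temperature, and entropy that is lost gives that term a plus sign. The electronic reaction energy of this step, 8.0 kcal/mol, becomes -5.5 kcal/mol in free energy: the correction amounts to -13.5 kcal/mol. -11.9 kcal/mol is the entropy term by itself: splitting one molecule into two trades vibration for translation and rotation; zero-point energy and thermal enthalpy account for the other -1.6 kcal/mol of the correction. Taking every class together, over 8,900 computed steps in which one molecule becomes two, none larger than 27 non-hydrogen atoms, the corrections have their median at -15.2 kcal/mol; -17.1 kcal/mol to -13.4 kcal/mol holds four in five; a step of an unknown class can go by the rule by the count of molecules: take 15.2 kcal/mol off its electronic reaction energy, with a margin of 1.9 kcal/mol. The margin is too narrow for some kinds of splitting, though, which take off about 18 kcal/mol. Among 96 counted steps of this class the median correction is -14.2 kcal/mol; -15.5 kcal/mol to -13.5 kcal/mol holds four in five; the step told here stands at the upper end of that range. The class's rule gives a further step's reaction energy in free energy as its electronic reaction energy less 14.2 kcal/mol, and its margin is 1.3 kcal/mol, and at least four in five of the counted corrections lie that near the median; it is the correction's spread that the margin measures: how accurate the reaction energy is at this level is another matter. On this step the rule by the count of molecules gives -7.2 kcal/mol against -5.5 kcal/mol computed: 1.7 kcal/mol apart, inside the count's margin of 1.9 kcal/mol. By the class's rule the estimate is 8.0 kcal/mol less 14.2 kcal/mol, or -6.2 kcal/mol: a gap of 0.7 kcal/mol to the computed -5.5 kcal/mol, inside that rule's margin of 1.3 kcal/mol; here the class's rule comes nearer. Oxidised sulfur needs a larger basis than def2-SVP. With the geometries unchanged, a better level, ωB97M-V/def2-TZVP, gives this step an electronic reaction energy of +15.3 kcal/mol.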